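Faced with `C[N:9](C)CC1CC1.CC(=O)[CH2:8][Br:1]>>CC(=O)[CH2:8][N+:9](C)(C)CC1CC1.[Br-:1]`, the forecaster thought of a tertiary amine attacking the carbon that carries the bromine, and it reasoned that bromide would leave in that same substitution. As drawn, from left to right, this step is a Menshutkin reaction (an amine with an alkyl halide). Partner A is `C[N:9](C)CC1CC1`, which bears N9, and partner B is `CC(=O)[CH2:8][Br:1]`, which bears Br1 and C8.

Let us read the drawing together before anyone reaches for a number. N9 carries two methyl groups and a cyclopropylmethyl group, and that ring has three carbons. C8 is a methylene joined to the bromine and to the carbonyl carbon of the ketone. The N9-C8 bond forms and C8-Br1 breaks. We have two neutral molecules on the left, and on the right a positively charged nitrogen beside a bromide anion.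

What would the transition state look like from here? The forecaster reasoned that charge was being created from neutral partners. It concluded that the transition state must have advanced considerably along the coordinate. It also argued that the carbonyl group would keep the geometry from becoming very product-like. The forecaster judged the transition state to be central.

Which lengths would go with such a structure? The forecaster pictured C8-Br1 appreciably stretched from its normal length. It expected N9-C8 to be substantially formed and still longer than the final bond. And how high would the climb be? The forecaster reasoned that a primary bromide beside a carbonyl group should be quite accessible to a tertiary amine in a polar solvent. It expected the groups on N9 to add slightly to the barrier.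

Now we turn to the calculation, and we take the geometry ahead of the energy. The saddle point has a single imaginary frequency of 390i cm-1, and along the path the bonds change in one stage. Take the new bond: the path ends at an N9-C8 distance of 1.50 Å at the product end of the path, and the saddle point has an N9-C8 distance of 2.27 Å at the transition state. The forecast of 2.10 Å for N9-C8 came out 0.17 Å too short. Now the bond that goes: the path opens with a C8-Br1 distance of 2.00 Å at the reactant end of the path, and the saddle point has a C8-Br1 distance of 2.38 Å at the transition state. The forecast of 2.48 Å for C8-Br1 came out 0.10 Å too long, which counts as a hit.

We can also watch the atoms move. N9-C8 makes up 55% of the stretching of the two forming and breaking bonds in the imaginary mode, and C8-Br1 makes up 45% of the stretching of the two forming and breaking bonds in the imaginary mode.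

Lengths alone leave us wanting a second measure. By bond order is meant the Wiberg bond order in the IAO basis, by charge the IAO charge, at B3LYP-D3(BJ)/ma-def2-SVP (with p functions on hydrogen). With that agreed, how far have the bonds come? The saddle point carries an N9-C8 bond order of 0.29 at the transition state and a C8-Br1 bond order of 0.53. N9-C8 stands at 29% of its change in bond order, and C8-Br1 stands at 45% of its change in bond order. The computed structure has a synchronicity of 0.79 at the transition state. The two forming and breaking bonds have made 37% of their change in bond order on average at the transition state. The blind forecast that the transition state would be central does not hold: this is an early transition state.

Let us look at the charges next, each beside its starting value. On N9 we find a charge of -0.22 e on N9 at the reactant end of the path, then a charge of -0.12 e on N9 at the transition state. On Br1 we find a charge of -0.11 e on Br1 at the reactant end of the path, then a charge of -0.48 e on Br1 at the transition state. Between the two molecules, partner A has given up 0.31 e of charge at the transition state, and partner B has taken up 0.31 e of charge at the transition state.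

That leaves the energies for the last part of the board. What follows is electronic energy at ωB97M-V/def2-TZVP on geometries from B3LYP-D3(BJ)/ma-def2-SVP (with p functions on hydrogen) in a conductor-like polarizable continuum model of acetonitrile wherever nothing else is named, with each barrier counted from the separated molecules; the geometries were optimised in that medium too. The two sides come first, and the step shows a reaction energy in electronic energy between the separate, relaxed molecules of the two sides at ωB97M-V/def2-TZVP//B3LYP-D3(BJ)/ma-def2-SVP (with p functions on hydrogen) in a conductor-like polarizable continuum model of acetonitrile that comes to -25.3 kcal/mol. Then we ask how high the saddle point stands. Keeping the structures of the saddle point and of the minima on both sides as B3LYP-D3(BJ)/ma-def2-SVP (with p functions on hydrogen) gave them, the barrier in electronic energy above the separated molecules in a conductor-like polarizable continuum model of acetonitrile is 2.2 kcal/mol at B3LYP-D3(BJ)/def2-TZVP, 5.4 kcal/mol at PBE0-D3(BJ)/def2-TZVP, 8.0 kcal/mol at ωB97X-D/def2-TZVP and 8.0 kcal/mol at ωB97M-V/def2-TZVP. The blind forecast of 14.0 kcal/mol for the barrier in electronic energy above the separated molecules at ωB97M-V/def2-TZVP//B3LYP-D3(BJ)/ma-def2-SVP (with p functions on hydrogen) in a conductor-like polarizable continuum model of acetonitrile came out 6.0 kcal/mol too high.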